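Note to self, read the drawing before anything else: `COC(=O)C[C:1]#[N+:3][S-:6].c1csc([CH:8]=[CH2:5])n1>>COC(=O)C[C:1]1=[N:3][S:6][CH2:5][C@@H:8]1c1nccs1`. On the nitrile sulfide, C1 carries a methylene group, and that methylene leads straight to a methyl ester, so the ester carbonyl carbon sits one carbon away from C1. On the alkene, C8 carries one hydrogen and a thiazole ring, attached through the ring carbon that lies between the ring sulfur and the ring nitrogen, while C5 is a methylene end with two hydrogens. As drawn, from left to right, this step is a 1,3-dipolar cycloaddition of a nitrile sulfide to an alkene.

The first molecule, `COC(=O)C[C:1]#[N+:3][S-:6]`, is an open chain: C1 is triple-bonded to N3, N3 has a formal positive charge, and S6 at the end of the chain has a formal negative charge. The second, `[CH2:5]=[CH:8]c1nccs1`, is a vinyl group on the thiazole, with C8 double-bonded to C5. Two bonds form. C1-C8 is a new bond, joining the nitrile carbon to the alkene carbon that bears the thiazole. S6-C5 is a new bond, joining the sulfur to the methylene end. C1-N3 drops to a double bond, and C8-C5 drops to a single bond. The thiazole ring and the ester side chain have no bond on the list of changes.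

The product, `COC(=O)C[C:1]1=[N:3][S:6][CH2:5][C@@H:8]1c1nccs1`, has a new five-membered ring made of C1, N3, S6, C5 and C8, and no formal charges are left. C1 now bears the ester side chain and a double bond to N3. C8 now bears the hydrogen and the thiazole and is a stereocentre, drawn as one configuration. C5 is now a ring methylene bonded to S6.

Barriers from the complex of the two partners, in electronic energy, in the gas phase, on geometries optimised at B3LYP-D3(BJ)/def2-SVP. Counted from the separated molecules this step's barrier at B3LYP-D3(BJ)/def2-SVP is negative, -3.4 kcal/mol: the two first bind to a complex 13.2 kcal/mol below them, and the saddle point still lies below where they started; so the barriers here count from that complex. The depth of the complex is no sharp number here: in a double-zeta basis close partners borrow each other's basis functions, and that lowers both the complex and the transition state by a few kcal/mol against the separated molecules. Between B3LYP-D3(BJ)/def2-SVP and ωB97M-V/def2-TZVP this step's barrier moves by +1.7 kcal/mol: from 9.8 kcal/mol to 11.5 kcal/mol. For that change the class's median is +2.8 kcal/mol over 667 steps computed alike; eight of ten lie between +1.7 kcal/mol and +4.0 kcal/mol; this step lies at the lower edge of that span. Add the class's median to a barrier at B3LYP-D3(BJ)/def2-SVP: in eight of ten or more of these steps the sum lay within 1.2 kcal/mol of the barrier at ωB97M-V/def2-TZVP; on a next step of the class allow for as much. For this step too the sum came within the allowance: 12.6 kcal/mol, 1.1 kcal/mol from its barrier at ωB97M-V/def2-TZVP; without the median added the miss is 1.7 kcal/mol; this step is one of the 667 steps counted.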